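Bonds to make and break in this step, labels as drawn: `COC(=O)[C:7]#[N+:8][N-:6]C.COC(=O)OC[C:2]#[CH:4]>>COC(=O)OC[c:2]1[n:6](C)[n:8][c:7](C(=O)OC)[cH:4]1`. As drawn, from left to right, this step is a 1,3-dipolar cycloaddition of a nitrile imine to an alkyne.

Two bonds form, C7-C4 and N6-C2, and each joins an atom of one molecule to an atom of the other. None breaks outright: every atom on the left turns up on the right. The left side is two separate molecules. The nitrile imine `C[N-:6][N+:8]#[C:7]C(=O)OC` is a chain of C7, N8 and N6, with a triple bond between C7 and N8, a formal plus on N8 and a formal minus on N6. The alkyne `[CH:4]#[C:2]COC(=O)OC` is methyl propargyl carbonate, and its triple bond joins the inner carbon C2 to the terminal carbon C4. The right side is the single uncharged molecule `COC(=O)OC[c:2]1[cH:4][c:7](C(=O)OC)[n:8][n:6]1C`, a pyrazole: a five-membered ring of three carbons and two adjacent nitrogens. C7-N8 and C4-C2 are triple on the left; on the right each is a bond of the ring and no longer triple. At the reacting atoms, C7 carries the methyl ester group, N6 a methyl group, C2 the methylene that leads to the carbonate oxygen, and C4 its one hydrogen. The drawn pairing puts N6 on the substituted alkyne carbon and C7 on the terminal one, so the methyl group on N6 and the methylene on C2 end up on adjacent ring atoms.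

The level is B3LYP-D3(BJ)/def2-SVP in the gas phase, for geometries and harmonic frequencies too; for both reaction energies the reactant side's energy is taken off the product side's: a difference between the separate, relaxed molecules of the two sides; in this class two molecules become one. The electronic reaction energy of this step, -118.0 kcal/mol, becomes -111.9 kcal/mol with zero-point energy: the correction amounts to +6.1 kcal/mol. Zero-point energy is what vibrations hold even at absolute zero; two molecules end as one, so free motion has turned into further vibrations, and the product side holds more zero-point energy. Whatever the class, over 22,029 computed steps in which two molecules become one, the largest with 28 non-hydrogen atoms, the median of the corrections is +4.5 kcal/mol and four in five fall between +3.4 kcal/mol and +5.6 kcal/mol; a step of an unknown class can go by this: add 4.5 kcal/mol to its electronic reaction energy, give or take 1.1 kcal/mol. That margin comes from the classes counted, most of them cycloadditions, and holds less often outside them. +5.8 kcal/mol is the median correction of 384 counted steps of this one class; four in five of them lie from +5.3 kcal/mol to +7.0 kcal/mol; the step told here stands inside that range. On a further step of the class the estimate of the reaction energy with zero-point energy is its electronic reaction energy plus 5.8 kcal/mol, give or take 1.2 kcal/mol, as far as that range reaches from the median; such a margin covers the correction alone and says nothing of how accurate either reaction energy is. Worked on this step, the rule by the count of molecules gives -113.5 kcal/mol; computed: -111.9 kcal/mol; 1.6 kcal/mol apart, outside the count's margin of 1.1 kcal/mol. Worked with the class's median, -118.0 kcal/mol plus 5.8 kcal/mol comes to -112.2 kcal/mol, 0.3 kcal/mol from the computed -111.9 kcal/mol, inside the class's margin of 1.2 kcal/mol; of the two the class's rule lands nearer.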